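Which groups sit at the reacting atoms of `C[C:1](C)=[O+:4][O-:8].COCC1([SH:2])CC1>>COCC1([S:2][C:1](C)(C)[O:4][OH:8])CC1`? Two methyl groups sit on C1. S2 stands on a carbon of a three-membered ring, and that same ring carbon bears a methoxymethyl group. H2 is the hydrogen on S2.

As drawn, from left to right, this step is an addition of the S-H bond of a single thiol molecule across a carbonyl oxide, computed in the gas phase.

What is each molecule on the left? One is the carbonyl oxide, a chain of C1, O4 and O8, with a double bond C1-O4, a formal positive charge on O4 and a formal negative charge on O8. The other is the thiol, whose S2-H2 bond is the one that reacts.

Which bonds are new on the right? C1-S2 forms and joins the two molecules into one. O8-H2 forms at the end of the oxygen chain.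

Which bonds are gone? S2-H2 breaks. C1-O4 drops to a single bond.

What stands at these atoms in the product? C1 has three neighbours on the left and four on the right. S2 is now a sulfide sulfur, linking the ring carbon to C1. The formal charges on O4 and O8 are gone, and the product is one neutral molecule. O8 and H2 complete a hydroperoxide group, bound to C1 through O4.

The class is one in which two molecules become one; the level is B3LYP-D3(BJ)/def2-SVP in the gas phase, for geometries and harmonic frequencies too; both reaction energies are differences between the separate, relaxed molecules of the two sides, product side less reactant side; each species counts as an ideal gas at 1 atm, 298.15 K; what is called the entropy term is minus the temperature times the change of entropy: plus where entropy is lost, minus where it is gained. This step has an electronic reaction energy of -47.1 kcal/mol; in free energy it stands at -27.6 kcal/mol: a correction of +19.5 kcal/mol. By itself the entropy term is +15.2 kcal/mol: of two molecules' translation and rotation only one molecule's is left in the product; what is left of the correction, +4.3 kcal/mol, is zero-point energy and thermal enthalpy.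

Class aside, over 30,148 computed steps in which two molecules become one, none larger than 28 non-hydrogen atoms, +18.1 kcal/mol is the median correction, and from +16.0 kcal/mol to +19.8 kcal/mol lie four in five; so the rule by the count of molecules reads, for a step of no known class: its electronic reaction energy plus 18.1 kcal/mol, with 2.1 kcal/mol as the margin. That margin comes from the classes counted, most of them cycloadditions, and does not hold for every class: many steps that join two molecules add only about 15 kcal/mol.

The 92 steps counted for this class have their median correction at +17.8 kcal/mol, and four in five of the corrections lie between +17.0 kcal/mol and +19.1 kcal/mol; this step's own correction lies over that range. For a further step of the class: add 17.8 kcal/mol to its electronic reaction energy to obtain the one in free energy; margin 1.3 kcal/mol, the greatest distance from the median inside that range; at least four in five of the counted steps lie within it; a margin here is on the correction alone, not on the reaction energy's own accuracy.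

The rule by the count of molecules, worked on this step, gives -29.0 kcal/mol where the calculation has -27.6 kcal/mol: 1.4 kcal/mol apart, inside that rule's margin of 2.1 kcal/mol. With the class known, -47.1 kcal/mol plus 17.8 kcal/mol comes to -29.3 kcal/mol, which leaves 1.7 kcal/mol to the computed -27.6 kcal/mol, outside the class's margin of 1.3 kcal/mol; of the two the rule by the count of molecules lands nearer.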